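Student: If a paper quotes one barrier for this ring closure, how far does that number depend on the level it was taken at?

Tutor: Start with the structures. The reactant is `C/[N:3]=[C:7](C)/[C:9](N)=[CH:2]\C` and the product is `C[N:3]1[C:7](C)=[C:9](N)[CH:2]1C`. N3 carries a methyl group and is doubly bonded to C7, which bears a methyl group of its own. C7 is singly bonded to C9, the carbon with the amino group, and C9 is doubly bonded to C2, which holds one hydrogen and a methyl group. The two ends of this chain of four atoms are N3 and C2. In the product these ends are joined, so C2-N3 forms. Along the chain, C9-C2 drops to a single bond, C9-C7 rises to a double bond, and C7-N3 drops to a single bond. At the saddle point the reacting atoms form a ring of four atoms.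

The saddle point and the minima on both sides of it were optimised at B3LYP-D3(BJ)/def2-SVP; every other level is a single point on those geometries. Here is the convention for what comes next: the level is B3LYP-D3(BJ)/def2-SVP in the gas phase and the energies are given in electronic energy, unless something else is named; a barrier is counted from the minimum at the reactant end of the path.

Two things are open. What does each change of level do to the barrier? And how high is the barrier at each level?

Take the dispersion term to begin with: at B3LYP-D3(BJ)/def2-SVP, in electronic energy, the D3(BJ) dispersion term moves the barrier, counted from the minimum at the reactant end of the path, by 0.3 kcal/mol, which counts as about the same. Next comes a change of both functional and basis set: set against B3LYP-D3(BJ)/def2-SVP, M06-2X/def2-TZVP//B3LYP-D3(BJ)/def2-SVP raises the barrier, counted from the minimum at the reactant end of the path, by 2.8 kcal/mol, both in electronic energy in the gas phase. For the remaining level, set against B3LYP-D3(BJ)/def2-SVP, ωB97M-V/def2-TZVP//B3LYP-D3(BJ)/def2-SVP raises the barrier, counted from the minimum at the reactant end of the path, by 1.4 kcal/mol, both in electronic energy in the gas phase.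

Now the barriers themselves, in the same order of levels. The geometry's own level yields a 45.7 kcal/mol barrier in electronic energy above the minimum at the reactant end of the path at B3LYP-D3(BJ)/def2-SVP in the gas phase. With the dispersion term left out, the calculation finds a 46.0 kcal/mol barrier in electronic energy above the minimum at the reactant end of the path at B3LYP/def2-SVP//B3LYP-D3(BJ)/def2-SVP in the gas phase. The third value is a 48.6 kcal/mol barrier in electronic energy above the minimum at the reactant end of the path at M06-2X/def2-TZVP//B3LYP-D3(BJ)/def2-SVP in the gas phase. The fourth is a 47.1 kcal/mol barrier in electronic energy above the minimum at the reactant end of the path at ωB97M-V/def2-TZVP//B3LYP-D3(BJ)/def2-SVP in the gas phase.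

The reaction energies get a paragraph to themselves, again level by level. The closure comes with a 16.5 kcal/mol reaction energy in electronic energy between the minima at the two ends of the path at B3LYP-D3(BJ)/def2-SVP in the gas phase. Then there is a 16.2 kcal/mol reaction energy in electronic energy between the minima at the two ends of the path at B3LYP/def2-SVP//B3LYP-D3(BJ)/def2-SVP in the gas phase. After that stands a 15.1 kcal/mol reaction energy in electronic energy between the minima at the two ends of the path at M06-2X/def2-TZVP//B3LYP-D3(BJ)/def2-SVP in the gas phase. The list closes with a 14.5 kcal/mol reaction energy in electronic energy between the minima at the two ends of the path at ωB97M-V/def2-TZVP//B3LYP-D3(BJ)/def2-SVP in the gas phase.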